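`N#C[C:8]1([C:3](=[O:1])[N-:2][Cl:5])CCC1`

Three bonds are at stake in the step we have on the board, C8-N2, C8-C3 and N2-Cl5: `N#C[C:8]1([C:3](=[O:1])[N-:2][Cl:5])CCC1>>N#C[C:8]1([N:2]=[C:3]=[O:1])CCC1.[Cl-:5]`. The step drawn here, read from left to right, is a Hofmann rearrangement of an N-haloamide anion to an isocyanate and a halide ion. C8-N2 has to form, while C8-C3 and N2-Cl5 have to break. C3-N2 rises to a double bond in the same step.

Let us look at what sits around these atoms. The reactant contains a four-membered carbon ring. C8 is a member of that ring and also bears the cyano group and C3. C3 is the carbonyl carbon, and N2, drawn with a negative charge, is bonded to C3 and Cl5.

So we have some questions to put. Does the path pass through an intermediate, or do the bonds all change in one stage? Which bond has travelled furthest at the saddle point? Which atom takes up the charge as Cl5 departs?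

As the calculation traces it, along the path the bonds change in one stage. The saddle point has a single imaginary frequency of 467i cm-1. We begin our measurements at the two ends: the reactant end has a C8-C3 distance of 1.55 Å at the reactant end of the path and an N2-Cl5 distance of 1.80 Å, and the product end has a C8-N2 distance of 1.43 Å at the product end of the path. The optimised saddle point has 2.15 Å for C8-N2 and 1.84 Å for C8-C3 and 2.43 Å for N2-Cl5 at the transition state.

How far has each bond come? We need our scale on the board now: the bond orders are of Wiberg's kind, in the IAO basis and the charges are IAO charges, at B3LYP-D3(BJ)/ma-def2-SVP (with p functions on hydrogen). N2-Cl5 has covered 66% of the way to its product bond order at the transition state; C8-C3 has covered 49% of the way to its product bond order; C8-N2 has covered 24% of the way to its product bond order. As for the sequence, along the path N2-Cl5 changes before C8-N2. We can place the saddle point as well: the three forming and breaking bonds have made 46% of their change in bond order on average at the transition state, and the saddle point is central.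

Now the charge. The reactant end has a charge of -0.11 e on Cl5 at the reactant end of the path, and the saddle point has a charge of -0.70 e on Cl5 at the transition state. Turning to the nitrogen, the reactant end has a charge of -0.53 e on N2 at the reactant end of the path, and the saddle point has a charge of -0.33 e on N2 at the transition state.

How high is the climb, and where does the step end? Energies are given in electronic energy at ωB97M-V/def2-TZVP//B3LYP-D3(BJ)/ma-def2-SVP (with p functions on hydrogen) in a conductor-like polarizable continuum model of water and a barrier is counted from the reactant at its lowest located minimum, unless something else is named; the geometries were optimised in that medium too. The calculation gives a barrier of 27.8 kcal/mol in electronic energy above the reactant at its lowest located minimum at ωB97M-V/def2-TZVP//B3LYP-D3(BJ)/ma-def2-SVP (with p functions on hydrogen) in a conductor-like polarizable continuum model of water. The computed balance of the whole step is a -29.7 kcal/mol reaction energy in electronic energy between the separate, relaxed molecules of the two sides at ωB97M-V/def2-TZVP//B3LYP-D3(BJ)/ma-def2-SVP (with p functions on hydrogen) in a conductor-like polarizable continuum model of water.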